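Start with what sits on the reacting carbons in `O=c1o[cH:3][cH:4][cH:9][cH:7]1.CC(=O)O[CH:1]=[CH2:8]>>CC(=O)O[C@@H:1]1[C@@H:3]2OC(=O)[C@@H:7]([CH:9]=[CH:4]2)[CH2:8]1`. The pyrone `O=c1o[cH:3][cH:4][cH:9][cH:7]1` is a ring of six atoms: a carbonyl carbon, the ring oxygen and four carbons that each carry one hydrogen. C3 is bonded directly to the ring oxygen, and that oxygen is bonded to the carbonyl carbon. C7, at the other end of the run of four carbons, is bonded directly to that same carbonyl carbon. So the two pyrone carbons that take new bonds stand at the two ends of one ester link, C3 on its oxygen side and C7 on its carbonyl side. C4 and C9 lie between them and carry hydrogen alone. The alkene `CC(=O)O[CH:1]=[CH2:8]` has two different ends. C1 bears one hydrogen and the oxygen of an acetoxy group. C8 is a methylene end carrying two hydrogens.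

As drawn, from left to right, this step is a Diels-Alder reaction of a 2-pyrone with an alkene.

Two bonds form, C7-C8 and C3-C1, and they tie both ends of the alkene to the pyrone. The methylene carbon C8 joins C7, the carbon beside the carbonyl carbon. C1, with its acetoxy group, joins C3, the carbon beside the ring oxygen. C8-C1 drops to a single bond, and so do C7-C9 and C4-C3. C9-C4 rises to a double bond, and it is the one carbon-carbon double bond in the product `CC(=O)O[C@@H:1]1[C@@H:3]2OC(=O)[C@@H:7]([CH:9]=[CH:4]2)[CH2:8]1`. The ester link of the pyrone stays in place, and no pair of atoms bonded in the reactants comes apart. In the product, C3 and C7 are joined by three bridges of two atoms each: the ester link, the pair C4 and C9, and the pair C1 and C8. C3 now carries the ring oxygen and has C1 as a neighbour, and C1 keeps its acetoxy group. C7 keeps the carbonyl carbon as a neighbour and is bonded to C8, which is a methylene group between C7 and C1.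

Counted from the complex of the two partners, the energies are electronic, at B3LYP-D3(BJ)/def2-SVP in the gas phase; how far a bond has come is measured by the share made of its change in Wiberg bond order from end to end of the path. This step's barrier is 26.9 kcal/mol and its reaction energy -16.5 kcal/mol. The saddle point has C7-C8 at 2.14 Å (bond order 0.43) and C3-C1 at 2.23 Å (bond order 0.37). On the mean the two forming bonds have come 41% of their way at the saddle point; the 181 steps of its class computed alike show a median of 40%, eight of ten between 37% and 43%: this step lies inside that span. Halved at the median of their reaction energies, -14.4 kcal/mol, these steps show a median of 40% at the saddle points of the more downhill half and of 41% in the other half: within a point of each other: in this class the two halves do not part; this step is of the more downhill half. Three classes computed alike, in the order of their median reaction energies, each with that median and with the median of how far the bonds have come at its saddle points: an allylboration of an aldehyde, 88 steps: -35.9 kcal/mol, 38%; this step's class, 181 steps: -14.4 kcal/mol, 40%; a four-electron ring opening of a 1-azetine, 354 steps: -6.3 kcal/mol, 47%. Within 3 points of the median of this step's class: there lie eight of ten or more of its steps, and so much a next step of the class has to allow for. On the same geometries the more reliable ωB97M-V/def2-TZVP gives this step a reaction energy of -24.2 kcal/mol. At ωB97M-V/def2-TZVP the median reaction energy for this step's class would be about -21 kcal/mol in place of -14.4 kcal/mol.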